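At the reactant end of the path the atoms are bonded as on the left of this scheme: `C[N-:7][N+:5]#[C:9]c1ccccc1F.N#CC[N:8]=[CH2:6]>>C[N:7]1[N:5]=[C:9](c2ccccc2F)[N:8](CC#N)[CH2:6]1`. The step drawn here, read from left to right, is a 1,3-dipolar cycloaddition of a nitrile imine to an imine.

The nitrile imine is a chain of three heavy atoms, N7, N5 and C9. N7 bears a methyl group and the formal negative charge. N5 carries the formal positive charge and is bonded to N7 by a single bond and to C9 by a triple bond. C9 bears a benzene ring with a fluorine atom on the ring carbon next to the point of attachment. The imine has a double bond between N8 and the methylene carbon C6, and N8 also bears a cyanomethyl group, a methylene unit capped by the cyano group.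

Two bonds form as drawn: C9-N8 joins the carbon end of the chain to the imine nitrogen, and N7-C6 joins its nitrogen end to the imine carbon. The drawn product holds a ring of five atoms, N7, N5, C9, N8 and C6. In this ring C9 and N5 share a double bond, and N7 and N5 share a single bond. N8-C6 drops to a single bond. The methyl group stays on N7, the cyanomethyl group on N8 and the fluorinated ring on C9.

Energies are given in electronic energy at B3LYP-D3(BJ)/def2-SVP in the gas phase and a barrier is counted from the complex of the two partners, unless something else is named. Bond orders are Wiberg bond orders in the IAO basis. The two pairs to watch are C9-N8 and N7-C6. In the calculation, once 2% of the stretch of the path in which the bonds change lies behind, the electronic energy at B3LYP-D3(BJ)/def2-SVP in the gas phase has come to 2.1 kcal/mol above the complex of the two partners; C9-N8 measures 2.62 Å (bond order 0.05), N7-C6 measures 2.60 Å (0.09).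

Where does the transition state lie on this stretch? The transition state is reached at 34% of the stretch of the path in which the bonds change. What do the two pairs measure there? Once 34% of the stretch of the path in which the bonds change lies behind, the electronic energy at B3LYP-D3(BJ)/def2-SVP in the gas phase has come to 5.3 kcal/mol above the complex of the two partners; C9-N8 measures 2.21 Å (bond order 0.24), N7-C6 measures 2.31 Å (0.25). How high does that point stand? The calculation yields a barrier of 5.3 kcal/mol in electronic energy above the complex of the two partners at B3LYP-D3(BJ)/def2-SVP in the gas phase. Beside it stands a barrier of 6.6 kcal/mol in electronic energy above the complex of the two partners at ωB97M-V/def2-TZVP//B3LYP-D3(BJ)/def2-SVP in the gas phase. How far have the two forming bonds changed there? At the transition state the two forming bonds stand, on average, at 23% of their change in bond order; under 40% counts as early and over 60% as late, so it is early; the per cent of the stretch measures something else, the place on the way. The path runs in one stage.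

The next look goes to the same four atoms, C9, N8, N7 and C6. Once 98% of the stretch of the path in which the bonds change lies behind, the electronic energy at B3LYP-D3(BJ)/def2-SVP in the gas phase has come to 42.8 kcal/mol below the complex of the two partners; C9-N8 measures 1.47 Å (bond order 0.99), N7-C6 measures 1.51 Å (0.94). The point at 98% of that stretch is not the path's end: its energy stands 7.6 kcal/mol above the minimum at the product end of the path. The full step has a -50.4 kcal/mol reaction energy in electronic energy between the minima at the two ends of the path at B3LYP-D3(BJ)/def2-SVP in the gas phase.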